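How high is the barrier of this step, and how far does the number differ from one level of theory to the next?

Let us start with the bonds in `CC(C)=[C:2]=[O:6].CC(C)[C:7](C)=[C:8]=O>>CC(C)=[C:2]1[O:6][C:8](=O)[C@:7]1(C)C(C)C`. C7-C2 forms, and C8-O6 forms. C7-C8 drops to a single bond, and C2-O6 drops to a single bond.

Now read the two sides. On the left, C2 has a double bond to O6 and another to the carbon with the two methyl groups. C7 carries a methyl group and an isopropyl group and has a double bond to C8, and C8 has a double bond to its own oxygen. On the right, C2, O6, C8 and C7 make a four-membered ring. C2 keeps its double bond to the carbon with the two methyl groups, outside the ring, and C8 keeps its oxygen as a carbonyl group.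

As drawn, from left to right, this step is a [2+2] cycloaddition of two ketenes to a 4-alkylidene beta-lactone (the diketene type).

The saddle point and the minima on both sides were optimised at B3LYP-D3(BJ)/def2-SVP, and each other level is a single point on those geometries. How high does the saddle point stand above the two separate ketenes? Where does the product lie relative to them? What do the other levels give on the same structures?

What follows is electronic energy at B3LYP-D3(BJ)/def2-SVP in the gas phase wherever nothing else is named, with each barrier counted from the separated molecules.

The calculation finds a barrier of 20.4 kcal/mol in electronic energy above the separated molecules at B3LYP-D3(BJ)/def2-SVP in the gas phase. For the whole step, the computed value is a reaction energy in electronic energy between the separate, relaxed molecules of the two sides at B3LYP-D3(BJ)/def2-SVP in the gas phase that comes to -36.3 kcal/mol.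

What does the dispersion term do to the barrier? At B3LYP-D3(BJ)/def2-SVP, in electronic energy, the D3(BJ) dispersion term lowers the barrier, counted from the separated molecules, by 8.7 kcal/mol.

Now take the dispersion term away and keep the basis set. Here we meet a barrier of 29.1 kcal/mol in electronic energy above the separated molecules at B3LYP/def2-SVP//B3LYP-D3(BJ)/def2-SVP in the gas phase. Alongside it stands a reaction energy in electronic energy between the separate, relaxed molecules of the two sides at B3LYP/def2-SVP//B3LYP-D3(BJ)/def2-SVP in the gas phase that comes to -28.9 kcal/mol.

Next, keep the functional and change the basis set. This step then has a barrier of 28.2 kcal/mol in electronic energy above the separated molecules at B3LYP/6-31G(d)//B3LYP-D3(BJ)/def2-SVP in the gas phase. For the two sides, we have a reaction energy in electronic energy between the separate, relaxed molecules of the two sides at B3LYP/6-31G(d)//B3LYP-D3(BJ)/def2-SVP in the gas phase that comes to -29.9 kcal/mol. And the shift from the geometry's own level? In electronic energy in the gas phase, the change from B3LYP-D3(BJ)/def2-SVP to B3LYP/6-31G(d)//B3LYP-D3(BJ)/def2-SVP raises the barrier, counted from the separated molecules, by 7.9 kcal/mol.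

One level remains on our way, with another functional and another basis set. The saddle point now stands at a barrier of 22.1 kcal/mol in electronic energy above the separated molecules at M06-2X/6-311+G(d,p)//B3LYP-D3(BJ)/def2-SVP in the gas phase. Beside it we find a reaction energy in electronic energy between the separate, relaxed molecules of the two sides at M06-2X/6-311+G(d,p)//B3LYP-D3(BJ)/def2-SVP in the gas phase that comes to -35.8 kcal/mol. And the shift this time? In electronic energy in the gas phase, the change from B3LYP-D3(BJ)/def2-SVP to M06-2X/6-311+G(d,p)//B3LYP-D3(BJ)/def2-SVP raises the barrier, counted from the separated molecules, by 1.7 kcal/mol.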